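In `C=[C:1]([C:3]#N)[CH:9](N)[NH2:2]` the central alkene carbon C1 carries three things: a terminal methylene group, the cyano carbon C3, and the saturated carbon C9. C9 in turn bears one hydrogen and two amino groups, one of which is the labelled nitrogen N2. The cyano carbon and N2 are thus separated by two atoms, C1 and C9, and the four atoms N2, C9, C1 and C3 lie in one chain. The products are `C=[C:1]=[CH:9]N`, in which C1 has become the middle carbon of a cumulated diene, and `N#[C:3][NH2:2]`, in which the amino nitrogen sits directly on the cyano carbon. Reading one side against the other gives the bond changes. N2-C3 forms. C1-C3 breaks, and C9-N2 breaks as well. C9-C1 rises to a double bond. The second amino group stays on C9, and the methylene end stays on C1. At the saddle point the reacting atoms form a ring of four atoms, with the amino group and the cyano group exchanging partners across it.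

The saddle point and the minima on both sides of it were optimised at B3LYP-D3(BJ)/def2-SVP; every other level enters as a single point on those geometries. How high does the saddle point stand above the reactant minimum, and how does the number differ from one level to the next? What does the reaction as a whole cost at each of them? As a convention, energies are given in electronic energy at B3LYP-D3(BJ)/def2-SVP in the gas phase, unless something else is named, and a barrier is counted from the minimum at the reactant end of the path. For the exchange of the two groups, on the geometries optimised at B3LYP-D3(BJ)/def2-SVP, the saddle point's and those of the minima on both sides, the barrier in electronic energy above the minimum at the reactant end of the path in the gas phase comes to 63.1 kcal/mol at B3LYP-D3(BJ)/def2-SVP, 63.3 kcal/mol at B3LYP/def2-SVP, 71.6 kcal/mol at M06-2X/def2-TZVP and 70.3 kcal/mol at ωB97M-V/def2-TZVP.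

The two ends of the path come next. The geometry's own level yields a reaction energy of 25.3 kcal/mol in electronic energy between the minima at the two ends of the path at B3LYP-D3(BJ)/def2-SVP in the gas phase. With the dispersion term left out, the result is a reaction energy of 23.9 kcal/mol in electronic energy between the minima at the two ends of the path at B3LYP/def2-SVP//B3LYP-D3(BJ)/def2-SVP in the gas phase. The third level in the series returns a reaction energy of 27.2 kcal/mol in electronic energy between the minima at the two ends of the path at M06-2X/def2-TZVP//B3LYP-D3(BJ)/def2-SVP in the gas phase. The fourth assigns a reaction energy of 28.5 kcal/mol in electronic energy between the minima at the two ends of the path at ωB97M-V/def2-TZVP//B3LYP-D3(BJ)/def2-SVP in the gas phase.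

The barriers can now be set against the value of the geometry's own level, in the same order of levels. As for the dispersion term, at B3LYP-D3(BJ)/def2-SVP, in electronic energy, the D3(BJ) dispersion term moves the barrier, counted from the minimum at the reactant end of the path, by 0.2 kcal/mol, which counts as about the same. Set against B3LYP-D3(BJ)/def2-SVP, M06-2X/def2-TZVP//B3LYP-D3(BJ)/def2-SVP raises the barrier, counted from the minimum at the reactant end of the path, by 8.5 kcal/mol, both in electronic energy in the gas phase. Set against B3LYP-D3(BJ)/def2-SVP, ωB97M-V/def2-TZVP//B3LYP-D3(BJ)/def2-SVP raises the barrier, counted from the minimum at the reactant end of the path, by 7.2 kcal/mol, both in electronic energy in the gas phase.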